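`CO[C:8]([O:5][C@H:3](c1ccc(Br)cc1)[CH:7]=[CH2:6])=[CH2:1]`

A: The ring of atoms in which the bonds change runs through C1, C8, O5, C3, C7 and C6: at the saddle point these reacting atoms form a ring of six atoms, in a chair. The reactant is `[CH2:6]=[CH:7][C@H:3]([O:5][C:8](=[CH2:1])OC)c1ccc(Br)cc1`, and the product is `COC(=O)CC/C=C/c1ccc(Br)cc1`.

B: What changes around that ring?

A: C1-C6 forms and O5-C3 breaks. C8-O5 rises to a double bond, and C3-C7 rises to a double bond as well. C1-C8 drops to a single bond, and C7-C6 drops to a single bond too.

B: And the groups on it?

A: C3 bears the bromophenyl group and C8 the methoxy group. The product carries an ester group at C8, with O5 as its carbonyl oxygen.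

B: At which level was the saddle point found?

A: At B3LYP-D3(BJ)/def2-SVP. The saddle point and the minima on both sides were optimised there, and every other level here is a single point on those geometries.

B: Then three questions are open. How high is the barrier at each level? What is the reaction energy at each? And how far does each barrier stand from the one at the geometry's own level?

A: Energies are given in electronic energy at B3LYP-D3(BJ)/def2-SVP in the gas phase, unless something else is named, and a barrier is counted from the reactant at its lowest located minimum. The step has a barrier in electronic energy above the reactant at its lowest located minimum at B3LYP-D3(BJ)/def2-SVP in the gas phase that comes to 17.6 kcal/mol.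

B: And the single points, level by level?

A: The first of them gives a barrier in electronic energy above the reactant at its lowest located minimum at B3LYP/6-31G(d)//B3LYP-D3(BJ)/def2-SVP in the gas phase that comes to 16.4 kcal/mol. Next comes a barrier in electronic energy above the reactant at its lowest located minimum at B3LYP/def2-SVP//B3LYP-D3(BJ)/def2-SVP in the gas phase that comes to 18.3 kcal/mol. The third single point gives a barrier in electronic energy above the reactant at its lowest located minimum at PBE0-D3(BJ)/def2-TZVP//B3LYP-D3(BJ)/def2-SVP in the gas phase that comes to 18.7 kcal/mol.

B: Now the two ends of the step. What lies between reactant and product?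

A: The step shows a reaction energy in electronic energy between the separate, relaxed molecules of the two sides at B3LYP-D3(BJ)/def2-SVP in the gas phase that comes to -39.0 kcal/mol. The first single point gives a reaction energy in electronic energy between the separate, relaxed molecules of the two sides at B3LYP/6-31G(d)//B3LYP-D3(BJ)/def2-SVP in the gas phase that comes to -43.3 kcal/mol. Next comes a reaction energy in electronic energy between the separate, relaxed molecules of the two sides at B3LYP/def2-SVP//B3LYP-D3(BJ)/def2-SVP in the gas phase that comes to -41.8 kcal/mol. The third single point gives a reaction energy in electronic energy between the separate, relaxed molecules of the two sides at PBE0-D3(BJ)/def2-TZVP//B3LYP-D3(BJ)/def2-SVP in the gas phase that comes to -40.6 kcal/mol.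

B: Back to the barrier, then. What are the shifts against the geometry's own level, in that same order?

A: Beginning with the first single point, in electronic energy in the gas phase, the change from B3LYP-D3(BJ)/def2-SVP to B3LYP/6-31G(d)//B3LYP-D3(BJ)/def2-SVP lowers the barrier, counted from the reactant at its lowest located minimum, by 1.2 kcal/mol.

B: And the second?

A: Here, in electronic energy in the gas phase, the change from B3LYP-D3(BJ)/def2-SVP to B3LYP/def2-SVP//B3LYP-D3(BJ)/def2-SVP moves the barrier, counted from the reactant at its lowest located minimum, by 0.7 kcal/mol, which counts as about the same.

B: And the third?

A: Finally, in electronic energy in the gas phase, the change from B3LYP-D3(BJ)/def2-SVP to PBE0-D3(BJ)/def2-TZVP//B3LYP-D3(BJ)/def2-SVP raises the barrier, counted from the reactant at its lowest located minimum, by 1.2 kcal/mol.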